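The moving part in each molecule is a single bond from a carbonyl carbon to an amide nitrogen that also holds an isopropyl group and an aromatic ring. The step, each time, is a rotation around the carbon-nitrogen bond in an N-aryl amide. In `C[CH:2](C)[N:5]([c:1]1cccc(CN2CCc3c(sc(C(=O)NO)n3)C2)c1)[C:4](=[O:3])/C=C/c1ccccc1`, case A, the axis is C4-N5: C4 is the carbonyl carbon of a cinnamoyl group and bears O3, C2 is the methine carbon of the isopropyl group, and C1 belongs to a benzene ring. That ring carries, at its meta position, a methylene link to the nitrogen of a tetrahydropyridine ring fused to a thiazole, and the thiazole bears a hydroxamic acid. The neural network potential OrbMol v2 gave structures and energies. In `[O-][N+](=O)c1cccc(-c2no[c:7](n2)[N:10]([C:11](=[O:9])C)[CH:8]([CH3:6])C)c1`, case B, the axis is C11-N10: C11 is the carbonyl carbon of an acetyl group and bears O9, C8 is the isopropyl methine carbon with C6 as one of its methyl groups, and C7 is an oxadiazole carbon bonded to a ring oxygen and a ring nitrogen. The other carbon of that ring carries a meta-nitrophenyl group. Alike at the axis are the carbonyl group, the isopropyl group and an aromatic carbon on nitrogen. Different are the group on the carbonyl carbon, an alkenyl chain in case A and a methyl group in case B, and the aromatic ring, a benzene ring in case A and an oxadiazole in case B. The scale is gas-phase electronic energy, from the starting minimum. The calculation finds a 17.0 kcal/mol barrier for case A and a 9.6 kcal/mol barrier for case B. A single starting conformer stands behind each barrier. The geometry of case A comes first. C2 and C1 of case A trade places: C2 is on the side of O3 in the form it leaves, C1 in the form it reaches. At the saddle point C4-N5 of case A comes to 1.44 Å; it is 1.38 Å in the form it leaves and 1.38 Å in the form it reaches. A turn about C2-N5 of case A comes with the motion. The end of case A lies 4.6 kcal/mol above the start. The potential mimics ωB97M-V with def2-TZVPD. Case B can be followed torsion by torsion. C8 and C7 of case B trade places: C8 is on the side of O9 in the form it leaves, C7 in the form it reaches. The torsion O9-C11-N10-C8 of case B reads 80° at the transition state, against about 5° in the form it leaves and about 165° in the form it reaches. The torsion O9-C11-N10-C7 of case B moves from about 175° through -75° at the saddle point to about 0°. At the transition state C8 and C7 of case B straddle the carbonyl plane and lean toward O9. C11-N10 of case B is 1.41 Å in the form it leaves, 1.46 Å in the transition structure and 1.40 Å in the form it reaches. C11-O9 of case B goes from 1.21 Å in the form it leaves to 1.19 Å in the transition state and to 1.21 Å in the form it reaches. The sum of the three bond angles at N10 of case B moves from 359° through about 355° at the saddle point to 358°. N10-C7 of case B turns as well on the way. A turn about N10-C8 of case B comes with the motion. The dihedral angle C11-N10-C8-C6 of case B moves from about 90° through 140° in the transition state to about 150°. The end of case B lies 3.3 kcal/mol above the start. The same profile gives 6.3 kcal/mol for the reverse step of case B. One transition state was found per molecule, and more may exist. Set beside each other, the pair yields a single comparison at the axis. From case B to case A the barrier goes up by 7.4 kcal/mol. The drawings part at the acyl group and at the aromatic ring on nitrogen, and the remote substituents differ as well. These are different molecules, so a gap in barrier need not come from the axis alone.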